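Let us put the drawn structures on the board: `C(c1ccccc1)(=O)O[CH2:9][C@]1(O)C=CC=C[C@@H]1OC(=O)C.c1cc2C([N:8]([O:7])C(c2cc1)=O)=O>>C(C)(O[C@@H]1[C@@](C=CC=C1)([CH:9]OC(=O)c1ccccc1)O)=O.c1c2C([N:8](C(c2ccc1)=O)[OH:7])=O`. On the left, C9 is a methylene carbon. It carries H9 and the benzoate oxygen, and it is bonded to the ring carbon that bears the hydroxyl group. That six-membered ring also holds the acetoxy group and two carbon-carbon double bonds. In the partner, the phthalimide oxyl, N8 stands between the two carbonyl groups and is bonded to O7. On the right, the former H9 is bonded to O7, and C9 has lost it. So the C9-H9 bond breaks and the H9-O7 bond forms.

In kind, the step is a hydrogen atom transfer to the phthalimide N-oxyl radical.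

The forecaster had the structures, the bonds that change, the method and the questions, but no number. The forecaster judged the carbon-hydrogen bond at C9 to be ordinary and moderately strong. It expected only limited help from the lone pair on the ester oxygen, since that pair should be tied up with the benzoyl carbonyl. The forecaster assumed that the radical at C9 would gain nothing from the ring diene, since the quaternary carbon would stand between them. It judged the new oxygen-hydrogen bond to be rather weak, so it expected an uphill step. The forecaster also expected polar effects to oppose the transfer. It reasoned that an electrophilic oxyl would prefer electron-rich hydrogens, and that the acyloxy group and the neighbouring hydroxyl-bearing carbon would withdraw electrons from C9. The forecaster guessed a barrier from these reasons. Because the step should be uphill, the forecaster expected a somewhat late transition state. It expected the C9-H9 bond to be clearly stretched there. It expected H9-O7 to be longer than a finished hydroxyl bond but shorter than the breaking bond.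

Now we turn to the calculation. For the energies, gas-phase electronic energy is meant, counted from the two partners' complex. Both geometries and energies rest on OrbMol v2 (a neural network potential). The potential was fitted to ωB97M-V/def2-TZVPD. Each electronic energy includes a correction from a small network trained on related steps at the potential's target DFT level.

The climb comes out as an activation barrier of 26.4 kcal/mol. The blind guess of 18.0 kcal/mol for the barrier lies 8.4 kcal/mol under the calculated value. The step as a whole carries a 15.3 kcal/mol reaction energy, between the path's two minima, where the products lie together as one complex. The start is one located arrangement of the partners, in one conformer, which need not be the lowest.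

Next comes the geometry. At the oxyl we read N8-O7 at 1.25 Å at the path's start, N8-O7 at 1.33 Å in the transition structure and N8-O7 at 1.37 Å at the path's end.

Now the bond that breaks. At C9 we have C9-H9 at 1.09 Å at the reactant end and C9-H9 at 1.36 Å in the transition state. The guess of 1.33 Å for C9-H9 is 0.03 Å shorter than the calculated value.

On the oxygen side we find H9-O7 at 0.97 Å at the product end and H9-O7 at 1.19 Å at the saddle point. The forecast of 1.18 Å for H9-O7 is 0.01 Å shorter than the calculated value. Zero-point energy is left out of the electronic energies, and a hydrogen moves in this step. The drawing leaves out a hydrogen bond from the former H9 to an ester oxygen (three bonds from C9), present at the end.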